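`O=[CH:9][C@@H:4]1C[C@@H:7]1[OH:5]`

I start where the forecaster started: four atoms in a ring. The forecaster pictured C4, C7, O5 and C9 as a four-membered cyclic transition structure. It reasoned that such an arrangement should be unfavourable for a thermal shift of oxygen, so the barrier should be very high.

Let me lay out the structures for myself. The reactant is `O=[CH:9][C@@H:4]1C[C@@H:7]1[OH:5]`. A three-membered carbon ring carries a formyl group on C4 and a hydroxyl group on C7. C4 and C7 are neighbours in the ring. The products are `C1[CH:7]=[CH:4]1` and `O=[CH:9][OH:5]`. I read off the changes. O5-C9 forms. C4-C9 breaks. O5-C7 breaks. C7-C4 rises to a double bond. The oxygen leaves the ring carbon and lands on the formyl carbon, and the formyl carbon leaves the ring with it.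

Back to the forecast. The forecaster argued that the ring with the new double bond would be costly to make, and it held that this should push the barrier up. The forecaster thought that C9 could accept the incoming oxygen, and it thought that the acid formed would be a stable fragment that should partly compensate. The forecaster concluded that the transition state should look like the products. It expected the old bond from O5 to C7 to be much stretched there. It expected the new bond from O5 to C9 to be fairly developed, though still longer than a finished bond would be. On those grounds the forecaster guessed a barrier, two lengths and a position of the saddle point.

Now the calculation. I begin with geometry. How does the path run? The calculation finds that the path runs in one stage. The saddle point has a single imaginary frequency of 637i cm-1. At that point the calculation gives 1.56 Å for O5-C9 and 1.88 Å for C4-C9 and 1.99 Å for O5-C7 at the transition state. I need the ends of the path for reference. The oxygen starts from an O5-C7 distance of 1.39 Å at the reactant end of the path, and the formyl carbon is held with a C4-C9 distance of 1.49 Å. The new bond ends as an O5-C9 distance of 1.34 Å at the product end of the path.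

Next, how far has each bond gone? A convention is needed here: by bond order is meant the Wiberg bond order in the IAO basis, by charge the IAO charge, at B3LYP-D3(BJ)/def2-SVP. By this count, O5-C9 stands at 63% of its change in bond order at the transition state. For the ring-to-formyl bond, C4-C9 stands at 52% of its change in bond order. For the old oxygen bond, O5-C7 stands at 69% of its change in bond order. The calculation also finds that at the transition state, C4-C9 is less advanced than O5-C7. On the overall count, on average the three forming and breaking bonds stand at 61% of their change in bond order at the transition state. The bond inside the ring shows a bond order of 1.31 for C7-C4.

What about the oxygen itself? The calculation gives -0.52 e on O5 at the reactant end of the path and -0.52 e on O5 at the transition state. And as to its two bonds, along the path O5-C9 and O5-C7 change together.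

Which stretch carries the motion over the top? The calculation says that of the stretching of the three forming and breaking bonds in the imaginary mode, C4-C9 makes up 43%. Beside that, of the stretching of the three forming and breaking bonds in the imaginary mode, O5-C7 makes up 37%.

Now I am ready for energies. The convention once: the level is M06-2X/def2-TZVP//B3LYP-D3(BJ)/def2-SVP in the gas phase and the energies are given in electronic energy, unless something else is named; a barrier is counted from the minimum at the reactant end of the path. The climb comes out as an 83.5 kcal/mol barrier in electronic energy above the minimum at the reactant end of the path at M06-2X/def2-TZVP//B3LYP-D3(BJ)/def2-SVP in the gas phase. I check the other functionals: on this one geometry the barrier in electronic energy above the minimum at the reactant end of the path in the gas phase comes to 79.8 kcal/mol at B3LYP-D3(BJ)/def2-SVP, 81.8 kcal/mol at ωB97M-V/def2-TZVP and 83.5 kcal/mol at M06-2X/def2-TZVP. From end to end the calculation gives a reaction energy of 31.4 kcal/mol in electronic energy between the minima at the two ends of the path at M06-2X/def2-TZVP//B3LYP-D3(BJ)/def2-SVP in the gas phase.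

I go through the guesses one at a time. On the position of the saddle point: the blind forecast that the transition state would be late holds: the saddle point is late. On the breaking oxygen bond: the blind forecast of 2.05 Å for O5-C7 at the transition state came out 0.06 Å too long, which counts as a hit. On the forming oxygen bond: the forecast of 1.85 Å for O5-C9 came out 0.29 Å too long. On the height: the blind forecast of 58.0 kcal/mol for the barrier in electronic energy above the minimum at the reactant end of the path at M06-2X/def2-TZVP//B3LYP-D3(BJ)/def2-SVP in the gas phase came out 25.5 kcal/mol too low.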